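How high is the barrier of the step `COC(=O)[C:5](=[CH2:8])[C:1](C(=O)OC)=[N+:6]=[N-:2]>>COC(=O)[C:5]1=[C:1](C(=O)OC)[N:6]=[N:2][CH2:8]1`, and how far does that number differ from level to level?

C8-N2 is the bond that has to be made, between the methylene end C8 and the terminal nitrogen N2 of the diazo group. No bond has to be broken outright as drawn. In the reactant, C8 is joined to C5 by a double bond, and C5 is joined to C1, the carbon that carries the diazo group. C5-C1 rises to a double bond, and C8-C5 and C1-N6 each drop to a single bond. N6-N2 is drawn with two bonds between the nitrogens on both sides of the arrow. The formal charges on N6 and N2 are gone in the product. That product has a ring of five atoms, C5, C1, N6, N2 and C8, and C1 and C5 each still bear their ester group. As drawn, from left to right, this step is a 1,5-electrocyclisation of a vinyldiazo compound to a 3H-pyrazole.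

So much can be read from the structures; the energies need a calculation. The saddle point and the minima on both sides were optimised at B3LYP-D3(BJ)/def2-SVP, and each other level named below is a single point on those geometries. Three questions are open. How high does the saddle point stand above the reactant? On which side of zero does the reaction energy fall? And what separates each further level from the geometry's own level?

Barriers are counted from the reactant at its lowest located minimum; unless something else is named they are given in electronic energy, in the gas phase, at B3LYP-D3(BJ)/def2-SVP. The climb to the saddle point comes out as a barrier of 31.8 kcal/mol in electronic energy above the reactant at its lowest located minimum at B3LYP-D3(BJ)/def2-SVP in the gas phase. Between the two sides of the arrow the calculation has a reaction energy in electronic energy between the separate, relaxed molecules of the two sides at B3LYP-D3(BJ)/def2-SVP in the gas phase that comes to 2.9 kcal/mol.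

Now the further levels, one functional after another on the same basis set, and then a second basis set. The saddle point and the minima stay exactly as they were optimised throughout.

What does PBE0-D3(BJ)/def2-SVP give for this step? This single point yields a barrier of 32.0 kcal/mol in electronic energy above the reactant at its lowest located minimum at PBE0-D3(BJ)/def2-SVP//B3LYP-D3(BJ)/def2-SVP in the gas phase. For the two sides of the arrow it has a reaction energy in electronic energy between the separate, relaxed molecules of the two sides at PBE0-D3(BJ)/def2-SVP//B3LYP-D3(BJ)/def2-SVP in the gas phase that comes to -1.4 kcal/mol. Set against B3LYP-D3(BJ)/def2-SVP, PBE0-D3(BJ)/def2-SVP//B3LYP-D3(BJ)/def2-SVP moves the barrier, counted from the reactant at its lowest located minimum, by 0.3 kcal/mol, which counts as about the same, both in electronic energy in the gas phase.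

Next comes another functional on that basis set. The same saddle point here carries a barrier of 33.3 kcal/mol in electronic energy above the reactant at its lowest located minimum at ωB97X-D/def2-SVP//B3LYP-D3(BJ)/def2-SVP in the gas phase. The two sides of the arrow stand at a reaction energy in electronic energy between the separate, relaxed molecules of the two sides at ωB97X-D/def2-SVP//B3LYP-D3(BJ)/def2-SVP in the gas phase that comes to -2.9 kcal/mol. Set against B3LYP-D3(BJ)/def2-SVP, ωB97X-D/def2-SVP//B3LYP-D3(BJ)/def2-SVP raises the barrier, counted from the reactant at its lowest located minimum, by 1.6 kcal/mol, both in electronic energy in the gas phase.

The last level takes the functional of the first single point with a second basis set. What are the two numbers there? The saddle point comes out with a barrier of 29.9 kcal/mol in electronic energy above the reactant at its lowest located minimum at PBE0-D3(BJ)/def2-TZVP//B3LYP-D3(BJ)/def2-SVP in the gas phase. Reactant and product are separated by a reaction energy in electronic energy between the separate, relaxed molecules of the two sides at PBE0-D3(BJ)/def2-TZVP//B3LYP-D3(BJ)/def2-SVP in the gas phase that comes to -3.6 kcal/mol. Set against B3LYP-D3(BJ)/def2-SVP, PBE0-D3(BJ)/def2-TZVP//B3LYP-D3(BJ)/def2-SVP lowers the barrier, counted from the reactant at its lowest located minimum, by 1.9 kcal/mol, both in electronic energy in the gas phase.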